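Start with what the drawing shows. The nitroso partner `C[N:7]=[O:3]` carries a methyl group on N7, and N7 is doubly bonded to O3. The other partner, `N[C:6](=O)[OH:1]`, has a carbonyl carbon C6 that bears an amino group, a carbonyl oxygen and the hydroxyl oxygen O1. The product `C[N:7]([OH:1])[O:3][C:6](N)=O` keeps the methyl group on N7, but N7 now holds the hydroxyl group through O1, and O3 carries the carbamoyl carbon C6. Written out with labels, the step is `C[N:7]=[O:3].N[C:6](=O)[OH:1]>>C[N:7]([O:3][C:6](N)=O)[OH:1]`. Two bonds form, N7-O1 and C6-O3. One bond breaks, C6-O1. The reacting atoms N7, O3, C6 and O1 close a ring of four atoms at the transition state.

From the structures alone, the forecaster reasoned that the nitroso nitrogen is the electrophilic end of its double bond and that the hydroxyl oxygen has lone pairs to offer. It expected O1 to attach to N7 to begin with, which would push electron density onto O3. The forecaster thought that O3 would add to C6 only once it had become oxide-like. The bond from C6 to O1 was expected to let go at the end, since its loss should be costly until the new bond to O3 has taken over. The forecaster argued that the amino group on C6 makes that carbon a poor electrophile, which should delay the transfer further. Two stages were therefore expected, an addition and then the acyl transfer. The forecaster judged that a four-membered ring, a strong double bond and a weak nucleophile should make the barrier high. It also expected the transition state to lie about midway along the path.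

Now to the computed path. Two conventions come first: by bond order is meant the Wiberg bond order in the IAO basis, and energies are given in electronic energy at B3LYP-D3(BJ)/def2-SVP in the gas phase, unless something else is named, and a barrier is counted from the complex of the two partners.

At the reactant end of the path, look at where O1 stands relative to N7 and where O3 stands relative to C6: at 2% of the stretch of the path in which the bonds change the electronic energy at B3LYP-D3(BJ)/def2-SVP in the gas phase is 23.2 kcal/mol above the complex of the two partners, with N7-O1 at 2.16 Å (bond order 0.07), C6-O3 at 2.26 Å (0.03), C6-O1 at 1.41 Å (0.95).

How high is the top, and where is it? The calculation finds a 66.7 kcal/mol barrier in electronic energy above the complex of the two partners at B3LYP-D3(BJ)/def2-SVP in the gas phase. A single-point energy on the same geometry yields a 69.6 kcal/mol barrier in electronic energy above the complex of the two partners at ωB97M-V/def2-TZVP//B3LYP-D3(BJ)/def2-SVP in the gas phase. On the height, the blind forecast of 38.0 kcal/mol for the barrier in electronic energy above the complex of the two partners at B3LYP-D3(BJ)/def2-SVP in the gas phase was 28.7 kcal/mol too low. Regarding its location, the transition state comes at 46% of the stretch of the path in which the bonds change, and the blind forecast that the transition state would be central holds: judged by how far the bond changes have come, the transition state is central.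

Do the bonds change one after the other? The forecast that N7-O1 would change before C6-O1 along the path stays open: the calculation does not settle it. As for the shape of the path, the forecast that the path would run in two stages does not hold: the path runs in one stage.

What remains is the product end, where the thing to check is the two new bonds and the distance from C6 to O1: at 100% of the stretch of the path in which the bonds change the electronic energy at B3LYP-D3(BJ)/def2-SVP in the gas phase is 25.8 kcal/mol above the complex of the two partners, with N7-O1 at 1.41 Å (bond order 1.00), C6-O3 at 1.40 Å (0.92), C6-O1 at 2.34 Å (0.02).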